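`C/[N+:4]([CH2-:8])=[CH:5]\C#N.C[N:1]=[CH2:3]`

One group separates the two reactions: the cyano group on C5 of the dipole `[CH2-]/[N+](C)=C/C#N` is replaced by an acetyl group in `[CH2-]/[N+](C)=C/C(C)=O`, and the partner in both is the imine `C=NC`. The cyano member is drawn as `C/[N+:4]([CH2-:8])=[CH:5]\C#N.C[N:1]=[CH2:3]>>C[N:4]1[CH2:8][N:1](C)[CH2:3][C@H:5]1C#N`, the acetyl member as `CC(=O)/[CH:5]=[N+:4](\C)[CH2-:8].C[N:1]=[CH2:3]>>CC(=O)[C@@H:5]1[N:4](C)[CH2:8][N:1](C)[CH2:3]1`. Two bonds form in each, C5-C3 and C8-N1, a ring closes that holds N4, and C3-N1 and N4-C5 each drop to a single bond. The varied group stands directly on C5, an atom that gains a bond, while C8, at the other end of the dipole, is a methylene group in both members. What does the exchange of the group do to the barrier? And at the transition state, what happens at the bond on C5, and what at the bond on C8?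

For the energies, unless the sentence names something else, read every energy as electronic energy at ωB97M-V/def2-TZVP on geometries from B3LYP-D3(BJ)/def2-SVP in the gas phase and every barrier as measured from the separated molecules. In the calculation, going from the cyano member to the acetyl member raises the barrier in electronic energy above the separated molecules at ωB97M-V/def2-TZVP//B3LYP-D3(BJ)/def2-SVP in the gas phase by 1.4 kcal/mol, from 2.0 kcal/mol to 3.4 kcal/mol.

The two transition states come next. Both are endo, and in that of the acetyl member the carbonyl group is turned s-cis to the reacting N4-C5 double bond beside it. For the progress of the bonds, the bond orders are of Wiberg's kind, in the IAO basis, at B3LYP-D3(BJ)/def2-SVP. The bond at the changed carbon comes first: how long is C5-C3 in each member, and how far has it come? The optimised structures have C5-C3 at 2.42 Å and C8-N1 at 2.15 Å at the transition state of the cyano member, beside C5-C3 at 2.44 Å and C8-N1 at 2.06 Å at the transition state of the acetyl member. On the bond at C5, the two members are about the same in the C5-C3 distance and the share of its change in bond order that C5-C3 has made, all at the transition state. The question moves to the other end of the dipole: what of C8-N1 in the two members? Here C8-N1 at the transition state of the cyano member, 2.15 Å, is longer than that bond at the transition state of the acetyl member, 2.06 Å, and the share of its change in bond order that C8-N1 has made at the transition state of the cyano member, 31%, is smaller than that at the transition state of the acetyl member, 37%. As for the position on the path, the transition state is early in both members.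

The step ends in the ring `C[N:1]1[CH2:3][C@@H:5](C#N)[N:4](C)[CH2:8]1` or `CC(=O)[C@H:5]1[CH2:3][N:1](C)[CH2:8][N:4]1C`, each with its group still on C5. For that end of the step, the reaction energy in electronic energy between the separate, relaxed molecules of the two sides at ωB97M-V/def2-TZVP//B3LYP-D3(BJ)/def2-SVP in the gas phase for the cyano member, -54.4 kcal/mol, is lower than that for the acetyl member, -52.1 kcal/mol. Does the C8-N1 distance at the transition state go along with the barrier here?

In this pair the lower barrier in electronic energy above the separated molecules at ωB97M-V/def2-TZVP//B3LYP-D3(BJ)/def2-SVP in the gas phase goes with the longer C8-N1 distance at the transition state.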